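`C([CH:3]=[CH2:7])N(c1[c:9]c(ccc1Br)NC(=O)c1cccc(N(C)C)c1)C(=O)c1ccc(c(c1)OC)OC`

A: The bonds to name are C7-C9 and C7-C3, in this step: `C([CH:3]=[CH2:7])N(c1[c:9]c(ccc1Br)NC(=O)c1cccc(N(C)C)c1)C(=O)c1ccc(c(c1)OC)OC>>c1(OC)c(OC)ccc(c1)C(N1C[CH:3][CH2:7][c:9]2c(NC(=O)c3cc(ccc3)N(C)C)ccc(Br)c21)=O`. C7-C9 forms, C7-C3 drops to a single bond, and no drawn bond breaks.

B: What sits at those atoms?

A: C9 is the radical carbon of the aromatic ring. One neighbour of C9 carries the amide nitrogen of the anilide side chain; the other neighbour carries the nitrogen of the allyl group, and bromine stands on the next ring carbon beyond that one. C7 is the terminal methylene carbon of the allyl group. C3 bears one hydrogen and is joined to the methylene group on nitrogen.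

B: So what does the product draw?

A: A new ring through nitrogen, with the unpaired electron on C3. As drawn, the step is a closure of a six-membered ring by an aryl radical at an allyl group.

B: How far apart are C7 and C9 at the transition state?

A: The calculation shows C7-C9 measuring 2.32 Å in the transition structure, against C7-C9 measuring 1.51 Å in the path's last minimum.

B: And how much has the double bond changed there?

A: The optimised structures show C7-C3 of length 1.33 Å at the path's start, C7-C3 measuring 1.35 Å at the saddle and C7-C3 measuring 1.49 Å at the path's product end.

B: Then how high is the climb?

A: The zero is the minimum at the start of the path, in gas-phase free energy (298 K, 1 atm, low modes after Grimme). A neural network potential named OrbMol v2 produced the coordinates and energies. This step carries a 4.2 kcal/mol barrier. One initial conformer stands behind the barrier.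

B: And the balance of the whole step?

A: It comes with a -37.7 kcal/mol reaction energy, between the path's two minima. The potential was built to copy ωB97M-V with def2-TZVPD.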